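`C[C:7](=[NH:8])[O:3][CH2:4]/[CH:9]=[CH:5]/c1ccc([N+](=O)[O-])cc1`

Bonds to make and break: N8-C5 forms, O3-C4 breaks. The reaction as drawn: `C[C:7](=[NH:8])[O:3][CH2:4]/[CH:9]=[CH:5]/c1ccc([N+](=O)[O-])cc1>>C[C:7]([NH:8][C@H:5](c1ccc([N+](=O)[O-])cc1)[CH:9]=[CH2:4])=[O:3]`. The step drawn here, read from left to right, is a [3,3]-sigmatropic rearrangement of an allylic imidate to an amide (the Overman type).

Left side, atom by atom. C7 carries a methyl group, a double bond to N8 and a single bond to O3. N8 has one hydrogen. O3 is bonded to C4, a methylene carbon, C4 is bonded to C9, and C9 is double-bonded to C5. C5 carries the benzene ring, and the nitro group stands para to C5 on that ring.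

Right side: N8 is bonded to C5 and keeps its hydrogen, C7 has its double bond to O3, and C9 is double-bonded to C4, now the methylene end of a vinyl group. C5 has become a stereocentre, with a hydrogen, the ring, C9 and N8 as its four groups. The ring and the nitro group are drawn alike on both sides. Worth keeping straight for later: O3 ends as the carbonyl oxygen of the amide and N8 as its nitrogen. C4 starts on O3 and ends as the terminal alkene carbon. C5 starts as an alkene carbon bearing the ring and ends as the carbon on N8.

The drawing also asks for this: C7-O3 rises to a double bond, N8-C7 drops to a single bond, C4-C9 rises to a double bond, C9-C5 drops to a single bond. Walk the chain N8, C7, O3, C4, C9, C5: six atoms, and N8-C5 closes it. At the transition state the calculation has the reacting atoms in a ring of six atoms, a chair.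

Conventions from here on: unless something else is named, an energy here is an electronic energy at B3LYP-D3(BJ)/def2-SVP in the gas phase and a barrier is counted from the minimum at the reactant end of the path. Also, the bond orders are of Wiberg's kind, in the IAO basis. The path runs in one stage.

Take N8-C5 and O3-C4 along the path: once 23% of the stretch of the path in which the bonds change lies behind, the electronic energy at B3LYP-D3(BJ)/def2-SVP in the gas phase has come to 32.9 kcal/mol above the minimum at the reactant end of the path; N8-C5 measures 2.31 Å (bond order 0.13), O3-C4 measures 1.75 Å (0.65).

Where does the transition state lie? The transition state comes at 44% of the stretch of the path in which the bonds change. How far have N8-C5 and O3-C4 come at that point? Early or late is judged here by the bond orders: on average the two forming and breaking bonds have come 47% of their way at the transition state (early under 40%, late over 60%), which makes it central; the place on the way, in per cent of the stretch, is a second measure. How high does the transition state stand? The calculation gives a 38.0 kcal/mol barrier above the minimum at the reactant end of the path, in electronic energy at B3LYP-D3(BJ)/def2-SVP in the gas phase, next to a 42.0 kcal/mol barrier above the minimum at the reactant end of the path, in electronic energy at ωB97M-V/def2-TZVP//B3LYP-D3(BJ)/def2-SVP in the gas phase.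

Back to N8-C5 and O3-C4: once 96% of the stretch of the path in which the bonds change lies behind, the electronic energy at B3LYP-D3(BJ)/def2-SVP in the gas phase has come to 15.3 kcal/mol above the minimum at the reactant end of the path; N8-C5 measures 1.60 Å (bond order 0.88), O3-C4 measures 2.38 Å (0.04).

The path goes on beyond the point at 96% of that stretch: the energy there is still 26.3 kcal/mol above the minimum at the product end of the path. In the calculation the step has a reaction energy of -11.0 kcal/mol between the minima at the two ends of the path, in electronic energy at B3LYP-D3(BJ)/def2-SVP in the gas phase.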